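The step `CC[C:5]1([N+:8](=[O:6])[O-:3])CCCC[CH2:7]1>>CC[C:5]1=[CH:7]CCCC1.[N:8](=[O:6])[OH:3]` calls for these bond changes: H7-O3 forms, and H7-C7 and C5-N8 break. As drawn, from left to right, this step is a five-centre loss of nitrous acid from a nitroalkane. In the reactant `CC[C:5]1([N+:8](=[O:6])[O-:3])CCCC[CH2:7]1`, a six-membered carbon ring carries an ethyl group and a nitro group on the same ring carbon, C5. N8 is the nitrogen of that nitro group. It bears a formal positive charge, O3 bears a formal negative charge, and O6 is drawn with a double bond to N8. C7 is the ring neighbour of C5 and holds H7, whereas C5 holds no hydrogen. H7 has to travel from C7 to O3, and N8 has to leave C5, taking both oxygens with it. C7-C5 rises to a double bond. Two molecules result: the ring alkene `CC[C:5]1=[CH:7]CCCC1`, with the ethyl group still on C5, and `[O:6]=[N:8][OH:3]`, with the former H7 now on O3.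

One saddle point lies between these two ends. How high does it stand? From which zero is its height counted? What do other levels of theory make of the same structures, and what does a surrounding solvent model do to the number?

Unless something else is named, an energy here is an electronic energy at ωB97M-V/def2-TZVP on geometries from B3LYP-D3(BJ)/def2-SVP in the gas phase and a barrier is counted from the reactant at its lowest located minimum. For this step, the calculation finds a barrier that comes to 47.1 kcal/mol in electronic energy above the reactant at its lowest located minimum at ωB97M-V/def2-TZVP//B3LYP-D3(BJ)/def2-SVP in the gas phase. The minimum at the reactant end of the path is a starting point of its own. Counted from there, the same saddle point has a barrier that comes to 46.2 kcal/mol in electronic energy above the minimum at the reactant end of the path at ωB97M-V/def2-TZVP//B3LYP-D3(BJ)/def2-SVP in the gas phase.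

Next comes the level of theory, with the structures left untouched. Keeping the structures of the saddle point and of the minima on both sides as B3LYP-D3(BJ)/def2-SVP gave them, the barrier in electronic energy above the reactant at its lowest located minimum in the gas phase is 44.6 kcal/mol at B3LYP-D3(BJ)/def2-SVP, 44.9 kcal/mol at B3LYP/6-31G(d), 41.6 kcal/mol at B3LYP-D3(BJ)/def2-TZVP, 44.7 kcal/mol at PBE0-D3(BJ)/def2-TZVP and 47.1 kcal/mol at ωB97M-V/def2-TZVP. Three comparisons with the level that produced the geometries can be drawn from this series. The first runs as follows: set against B3LYP-D3(BJ)/def2-SVP, B3LYP/6-31G(d)//B3LYP-D3(BJ)/def2-SVP moves the barrier, counted from the reactant at its lowest located minimum, by 0.3 kcal/mol: the two values count as about the same; both barriers are in electronic energy in the gas phase. In the second, set against B3LYP-D3(BJ)/def2-SVP, B3LYP-D3(BJ)/def2-TZVP//B3LYP-D3(BJ)/def2-SVP lowers the barrier, counted from the reactant at its lowest located minimum, by 3.0 kcal/mol; both barriers are in electronic energy in the gas phase. In the third, set against B3LYP-D3(BJ)/def2-SVP, PBE0-D3(BJ)/def2-TZVP//B3LYP-D3(BJ)/def2-SVP moves the barrier, counted from the reactant at its lowest located minimum, by 0.1 kcal/mol: the two values count as about the same; both barriers are in electronic energy in the gas phase.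

What does a surrounding continuum do to the barrier? Two solvents enter here, each through two models. For the first model of the first solvent, at B3LYP-D3(BJ)/def2-SVP, in electronic energy, a conductor-like polarizable continuum model of acetonitrile in place of the gas phase moves the barrier, counted from the reactant at its lowest located minimum, by 0.8 kcal/mol: the two values count as about the same. For its second model, at B3LYP-D3(BJ)/def2-SVP, in electronic energy, the SMD (solvation model based on density) continuum model of acetonitrile in place of the gas phase moves the barrier, counted from the reactant at its lowest located minimum, by 0.7 kcal/mol: the two values count as about the same. Turning to the other solvent, at B3LYP-D3(BJ)/def2-SVP, in electronic energy, a conductor-like polarizable continuum model of toluene in place of the gas phase moves the barrier, counted from the reactant at its lowest located minimum, by 0.4 kcal/mol: the two values count as about the same. The last model completes the series: at B3LYP-D3(BJ)/def2-SVP, in electronic energy, the SMD (solvation model based on density) continuum model of toluene in place of the gas phase moves the barrier, counted from the reactant at its lowest located minimum, by 0.5 kcal/mol: the two values count as about the same.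

That leaves the products at the end of the path. The step shows a reaction energy that comes to 17.6 kcal/mol in electronic energy between the minima at the two ends of the path at B3LYP-D3(BJ)/def2-SVP in the gas phase. The same step shows a reaction energy that comes to 14.7 kcal/mol in electronic energy between the minima at the two ends of the path at ωB97M-V/def2-TZVP//B3LYP-D3(BJ)/def2-SVP in the gas phase.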